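Which bonds change in this reaction, what does each reacting atom bear on either side, how far is its barrier corrected between two kinds of energy, and what margin does that leave for a further reaction of the class? On the left of `FC(F)(F)O/[CH:2]=[CH:1]/[CH2:7][B:6](Cl)Cl>>FC(F)(F)O[C@@H:2]([CH:1]=[CH2:7])[B:6](Cl)Cl`, the reacting carbon C2 carries a trifluoromethoxy group through its oxygen, and the reacting carbon C7 carries the boron atom B6 with its two chlorine atoms. As drawn, from left to right, this step is a 1,3-borotropic shift of an allylboron compound.

The carbon chain of the reactant runs C2, C1, C7, with a double bond between C2 and C1 and a single bond between C1 and C7. That double bond is drawn trans: the trifluoromethoxy group on C2 and the methylene carbon C7 on C1 stand on opposite sides of it. C2 and C1 each bear one hydrogen, and C7 bears two hydrogens and B6. B6 has three bonds, one to C7 and two to chlorine. The molecule is drawn with no formal charge. The three carbons form an allyl unit with oxygen on one end and boron on the other. The oxygen keeps its bond to C2, and the chlorine atoms stay on B6 throughout.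

Four bonds change as drawn. B6-C7 breaks, and C1-C2 drops to a single bond. In the product `[CH2:7]=[CH:1][C@H:2](OC(F)(F)F)[B:6](Cl)Cl`, B6-C2 is the new bond and C7-C1 has risen to a double bond. C2 now bears four different groups, namely a hydrogen, the trifluoromethoxy group, the dichloroboryl group and C1, and it is drawn as a stereocentre of one configuration. C1 and C7 make up a vinyl group on C2, with C7 as its methylene end.

In this class one molecule passes through the saddle point; level, geometries and harmonic frequencies: B3LYP-D3(BJ)/def2-SVP; an ideal gas, 298.15 K, 1 atm; barriers count from the reactant at its lowest located minimum. Added here are the changes in zero-point energy and thermal enthalpy and the entropy term, which is minus the temperature times the change in entropy. The barrier goes from 28.2 kcal/mol in electronic energy to 30.3 kcal/mol in free energy: by +2.1 kcal/mol. One molecule keeps its translation and nearly all its rotation: the entropy term alone comes to +3.2 kcal/mol. 131 reactions counted for the class: a median correction of +2.8 kcal/mol, four in five between +1.4 kcal/mol and +4.1 kcal/mol; here it lies inside that range. Adding 2.8 kcal/mol to the electronic barrier of each of these reactions gave the one in free energy to within 1.4 kcal/mol in at least four cases in five: the margin to keep. For this reaction the sum is 31.0 kcal/mol, the computed barrier 30.3 kcal/mol: a gap of 0.7 kcal/mol, inside the margin.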